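What could a forecaster see here, and what lay out of its sight? It had the drawn structures, the bonds that change, the level and the medium, and it had no number of the calculation. The step as drawn is `C[c:1]1[n:6][n:9][n:8](-c2ccc(C(F)F)cc2)[n:4]1>>C[C:1]#[N+:4][N-:8]c1ccc(C(F)F)cc1.[N:6]#[N:9]`. The step drawn here, read from left to right, is a loss of dinitrogen from a 2,5-disubstituted tetrazole to a nitrile imine.

Start with what the drawing itself settles. The left side holds a five-membered ring. Going round it, one meets C1, N6, N9, N8 and N4. A methyl group stands on C1, and N8 carries a phenyl ring with a difluoromethyl group at its para position. C1-N6 breaks and N8-N9 breaks. On the right, N6 and N9 leave as dinitrogen, while C1, N4 and N8 stay in one open chain, with the methyl group at one end and the aryl ring at the other.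

What would someone reason from this alone? The forecaster reasoned that the dinitrogen triple bond and the entropy of one molecule becoming two should push the step forward. It expected the loss of the ring's stabilisation to stand against them. It thought the methyl and aryl groups would change the barrier in small measure.

For the geometry, the forecaster expected uneven stretching. It reasoned that C1-N6 would lengthen the more because carbon should shed its ring partner while forming the triple bond to N4. It reasoned that N8-N9 would stay the shorter of the two because N9 should already be gaining triple-bond character toward N6. Both bonds should be stretched by then, while the dinitrogen unit would stay bound to the remnant; the forecaster concluded that the transition state would be central.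

Each of these claims needs its own test, and the cost comes up for testing ahead of the rest. What follows is free energy (harmonic, 1 M) at ωB97M-V/def2-TZVP on geometries from B3LYP-D3(BJ)/def2-SVP in the gas phase wherever nothing else is named, with each barrier counted from the minimum at the reactant end of the path. What does it take to reach the top of the path? The climb comes out as a barrier of 40.8 kcal/mol in free energy (harmonic, 1 M) above the minimum at the reactant end of the path at ωB97M-V/def2-TZVP//B3LYP-D3(BJ)/def2-SVP in the gas phase. The blind forecast of 38.0 kcal/mol for the barrier in free energy (harmonic, 1 M) above the minimum at the reactant end of the path at ωB97M-V/def2-TZVP//B3LYP-D3(BJ)/def2-SVP in the gas phase was 2.8 kcal/mol too low. And what lies between the two ends? The computed path has a 9.8 kcal/mol reaction energy in free energy (harmonic, 1 M) between the minima at the two ends of the path at ωB97M-V/def2-TZVP//B3LYP-D3(BJ)/def2-SVP in the gas phase.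

How far must each bond stretch to get there? Take the carbon-nitrogen bond: the optimised structures place C1-N6 at 1.36 Å at the reactant end of the path and C1-N6 at 1.78 Å at the transition state. The forecast of 2.05 Å for C1-N6 was 0.27 Å too long. The nitrogen-nitrogen bond needs the same check, and the calculation has N8-N9 at 1.33 Å at the reactant end of the path and N8-N9 at 2.19 Å at the transition state. The forecast of 1.85 Å for N8-N9 was 0.34 Å too short.

A length alone leaves open how much of a bond survives, and that has to be known as well. By bond order is meant the Wiberg bond order in the IAO basis, by charge the IAO charge, at B3LYP-D3(BJ)/def2-SVP. The breaking bonds keep a bond order of 0.54 for C1-N6 at the transition state and a bond order of 0.31 for N8-N9. The same structure has a bond order of 1.91 for C1-N4 and a bond order of 2.52 for N9-N6.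

Which atoms shift in charge on the way up? The path leads from N8 with a charge of 0.15 e at the reactant end of the path to N8 with a charge of -0.18 e at the transition state. It likewise leads from N6 with a charge of -0.21 e at the reactant end of the path to N6 with a charge of -0.05 e at the transition state.

Is this structure a genuine saddle point, and is there anything else on the way? It carries a single imaginary frequency of 440i cm-1. The path runs in one stage. What moves in that mode? Of the stretching of the two breaking bonds in the imaginary mode, C1-N6 makes up 88%.

One question remains: where on the path does this structure stand? C1-N6 stands at 59% of its change in bond order at the transition state, and N8-N9 stands at 76% of its change in bond order. The two breaking bonds have made 68% of their change in bond order on average. The blind forecast that the transition state would be central does not hold: the transition state is late.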